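Look first at what sits on the reacting atoms in `[CH2:1]=[S+:4][O-:3].FC(F)(F)[C:2]1=[CH:9]CCC1>>FC(F)(F)[C@@:2]12CCC[C@@H:9]1[O:3][S:4][CH2:1]2`. C2 carries the trifluoromethyl group and belongs to a five-membered ring; C9, its partner in the ring double bond, carries one hydrogen. In the other molecule, C1 is a bare methylene end joined to S4, and O3 is the oxygen on the same sulfur. Two bonds form, C1-C2 and O3-C9, while C2-C9 and C1-S4 each drop to a single bond.

As drawn, from left to right, this step is a 1,3-dipolar cycloaddition of a sulfine (a thiocarbonyl oxide) to an alkene. The group on the reacting carbon of the ring sits under the dipole's middle atom, and the ring that holds the reacting double bond points away from that atom.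

The forecaster reasoned that the barrier would be set mainly by the distortion of both partners into the bicyclic shape. It judged that a fully substituted C2 would add to that cost. A trisubstituted alkene should react less readily than a terminal one. For the energy of the whole step, the forecaster reasoned that two new single bonds in place of two pi bonds should release plenty of energy. It reasoned that the weak sulfur-oxygen single bond and the fused bicyclic frame would eat into that gain.

Now for numbers: the level is ωB97M-V/def2-TZVP//B3LYP-D3(BJ)/def2-SVP in the gas phase and the energies are given in electronic energy, unless something else is named; a barrier is counted from the separated molecules. The calculation gives a 17.1 kcal/mol barrier in electronic energy above the separated molecules at ωB97M-V/def2-TZVP//B3LYP-D3(BJ)/def2-SVP in the gas phase. On the height of the step, the blind forecast of 21.0 kcal/mol for the barrier in electronic energy above the separated molecules at ωB97M-V/def2-TZVP//B3LYP-D3(BJ)/def2-SVP in the gas phase lies 3.9 kcal/mol over the calculated value.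

A synthetic chemist will want to know what that figure becomes in other kinds of energy. With zero-point energy included, the step shows an 18.6 kcal/mol barrier in electronic energy with zero-point energy above the separated molecules at ωB97M-V/def2-TZVP//B3LYP-D3(BJ)/def2-SVP in the gas phase. Enthalpy brings a 17.8 kcal/mol barrier in enthalpy above the separated molecules at ωB97M-V/def2-TZVP//B3LYP-D3(BJ)/def2-SVP in the gas phase. Free energy with every vibration treated as harmonic brings a 32.0 kcal/mol barrier in free energy (harmonic, 1 atm) above the separated molecules at ωB97M-V/def2-TZVP//B3LYP-D3(BJ)/def2-SVP in the gas phase.

The treatment of low modes after Grimme gives each vibration an entropy between that of a harmonic oscillator and that of a free rotor, with the softer vibrations sitting closer to the rotor, while zero-point energy and enthalpy stay harmonic. That treatment yields a 32.1 kcal/mol barrier in free energy (low modes after Grimme, 1 atm) above the separated molecules at ωB97M-V/def2-TZVP//B3LYP-D3(BJ)/def2-SVP in the gas phase. The standard state is the remaining choice, and the same low-mode treatment then yields a 30.2 kcal/mol barrier in free energy (low modes after Grimme, 1 M) above the separated molecules at ωB97M-V/def2-TZVP//B3LYP-D3(BJ)/def2-SVP in the gas phase. The harmonic treatment on that footing yields a 30.1 kcal/mol barrier in free energy (harmonic, 1 M) above the separated molecules at ωB97M-V/def2-TZVP//B3LYP-D3(BJ)/def2-SVP in the gas phase.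

Next comes the starting point of the count. The two partners can also meet as a complex, and from that zero the step shows a 22.6 kcal/mol barrier in electronic energy above the complex of the two partners at ωB97M-V/def2-TZVP//B3LYP-D3(BJ)/def2-SVP in the gas phase. The low-mode free energy from the same zero is a 25.2 kcal/mol barrier in free energy (low modes after Grimme, 1 atm) above the complex of the two partners at ωB97M-V/def2-TZVP//B3LYP-D3(BJ)/def2-SVP in the gas phase.

Now to where the step leads. The path ends in a -34.6 kcal/mol reaction energy in electronic energy between the minima at the two ends of the path at ωB97M-V/def2-TZVP//B3LYP-D3(BJ)/def2-SVP in the gas phase. The method behind the geometries gives a -39.5 kcal/mol reaction energy in electronic energy between the minima at the two ends of the path at B3LYP-D3(BJ)/def2-SVP in the gas phase. The two sides show a -40.1 kcal/mol reaction energy in electronic energy between the separate, relaxed molecules of the two sides at ωB97M-V/def2-TZVP//B3LYP-D3(BJ)/def2-SVP in the gas phase. The blind forecast of -27.0 kcal/mol for the reaction energy in electronic energy between the separate, relaxed molecules of the two sides at ωB97M-V/def2-TZVP//B3LYP-D3(BJ)/def2-SVP in the gas phase lies 13.1 kcal/mol over the calculated value.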